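Which bonds break and which are made in `O=[C:3]1[CH2:4]/[C:7](=C\c2ccncc2)[O:8]1>>O=[C:3]=[O:8].C(c1ccncc1)=[C:7]=[CH2:4]`, and what does the drawing place at the reacting atoms?

As drawn, from left to right, this step is a loss of carbon dioxide from a 4-alkylidene beta-lactone to an allene.

Two bonds break: C3-C4 and C7-O8. C4-C7 rises to a double bond, and C3-O8 rises to a double bond. No pair of atoms that stands apart in the reactant is joined in a product.

The reactant `O=[C:3]1[CH2:4]/[C:7](=C\c2ccncc2)[O:8]1` is a four-membered ring of three carbons and one oxygen. In that ring, C3 is a carbonyl carbon, with a doubly bonded oxygen outside the ring and single bonds to C4 and O8. C4 is a methylene carbon with two hydrogens. C7 bears no hydrogen; it has single bonds to C4 and O8 and a double bond to a carbon outside the ring. That outer carbon carries one hydrogen and a pyridine ring, attached through the ring carbon opposite the nitrogen.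

One product, `O=[C:3]=[O:8]`, is carbon dioxide, with C3 at its centre between O8 and the former carbonyl oxygen. The other, `[CH2:4]=[C:7]=Cc1ccncc1`, is the allene: C7 is its central carbon, C4 is its terminal methylene, and the carbon at the far end bears the hydrogen and the pyridine ring.

Reaction energies are differences between the separate, relaxed molecules of the two sides; the comparison is of electronic energies in the gas phase; one set of geometries, optimised at B3LYP-D3(BJ)/def2-SVP, serves both levels.

This step's reaction energy is 0.2 kcal/mol at B3LYP-D3(BJ)/def2-SVP and -5.6 kcal/mol at B3LYP-D3(BJ)/def2-TZVP; that is a shift of -5.8 kcal/mol; so the reaction energy changes sign with the level.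

Within the class, over 60 counted steps, the median shift is -6.2 kcal/mol and eight of ten fall between -7.3 kcal/mol and -5.8 kcal/mol; this step, one of those counted, lies at the upper end of that span.

For a further step in this class, take 6.2 kcal/mol off its reaction energy at B3LYP-D3(BJ)/def2-SVP to estimate the one at B3LYP-D3(BJ)/def2-TZVP, allowing 1.1 kcal/mol, that span's farthest reach from its median; it is the shift's spread that the margin measures: how near either level comes to the true value is another matter.

Worked on this step, 0.2 kcal/mol less 6.2 kcal/mol makes -6.0 kcal/mol; the value computed at B3LYP-D3(BJ)/def2-TZVP is -5.6 kcal/mol, 0.4 kcal/mol away, inside the margin.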